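Let us put the step on the board and read it slowly: `COC(=O)[CH:8]=[N+:7]=[N-:2].CC(C)(C)C[C:1]#[CH:5]>>COC(=O)[C@H:8]1[N:7]=[N:2][C:1](CC(C)(C)C)=[CH:5]1`. On seeing these structures the forecaster thought that C8 would be the electron-rich end of the dipole and that N2 would be the electron-poor end. As drawn, from left to right, this step is a 1,3-dipolar cycloaddition of a diazo compound to an alkyne. Partner A is `COC(=O)[CH:8]=[N+:7]=[N-:2]`, which bears N2, N7 and C8, and partner B is `[CH:5]#[C:1]CC(C)(C)C`, which bears C1 and C5.

Before going on, we read what the drawing gives us. C8 carries the ester group and one hydrogen, and N7 stands between C8 and N2. C1 carries the neopentyl group, and C5 is the alkyne end with its hydrogen. Two bonds form, C8-C5 and N2-C1. C8-N7 drops to a single bond, and the triple bond C5-C1 is drawn double on the right. The product on the right carries a five-membered ring.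

Let us stay with the forecast for a moment and follow it through. The neopentyl group should be electronically mild and should slightly raise the electron density at C5. The forecaster reasoned that C8 would reach toward C5 and that N2 would approach C1 more loosely. The neopentyl group beside C1 should add to that looseness. The forecaster expected the N2-C1 distance at the saddle point to be longer than the C8-C5 distance.

The height of the barrier came from a different line of thought. The forecaster reasoned that the alkyne would lack an activating group and that the ester would damp the dipole. The forecaster concluded that the barrier would stand above what a strongly matched pair would give.

The look of the saddle point was the last question. Both forming bonds should stay long next to their final values, and the alkyne should bend only slightly. The forecaster inferred that the transition state would be early.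

Let us turn to the calculation and walk the path. The path runs in one stage. The saddle point we look at is the one with the ester carbonyl group s-trans to the C8-N7 double bond, and the reacting atoms form a ring of five atoms. How long are the two new bonds there? The optimised structure has a C8-C5 distance of 2.19 Å at the transition state. The forecast of 2.25 Å for C8-C5 was 0.06 Å too long, which counts as a hit. On the nitrogen side we find an N2-C1 distance of 2.29 Å. The forecast of 2.55 Å for N2-C1 was 0.26 Å too long. For scale, the closed ring shows a C8-C5 distance of 1.49 Å at the product end of the path and an N2-C1 distance of 1.44 Å.

We turn to the electrons now, and charges are IAO charges and bond orders are Wiberg bond orders in the IAO basis, at B3LYP-D3(BJ)/def2-SVP. The saddle point has C8-C5 with a bond order of 0.32 at the transition state and N2-C1 with a bond order of 0.27. The bonds of the old framework stand at C8-N7 with a bond order of 1.25, C5-C1 with a bond order of 2.52 and N7-N2 with a bond order of 2.30. Counted as progress, C8-C5 has made 32% of its change in bond order, and N2-C1 has made 25% of its change in bond order. The two forming bonds also give a synchronicity of 0.89 at the transition state. On average the two forming bonds stand at 29% of their change in bond order at the transition state. The blind forecast that the transition state would be early holds: the transition state is early.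

The frontier orbitals come next on the board, with the HOMO of partner A at -6.8 eV at B3LYP-D3(BJ)/def2-SVP and the LUMO of partner A at -2.0 eV at B3LYP-D3(BJ)/def2-SVP. Across from them lie the HOMO of partner B at -7.3 eV at B3LYP-D3(BJ)/def2-SVP and the LUMO of partner B at 0.9 eV at B3LYP-D3(BJ)/def2-SVP. The gap from the HOMO of partner B to the LUMO of partner A at B3LYP-D3(BJ)/def2-SVP, 5.2 eV, is smaller than the gap from the HOMO of partner A to the LUMO of partner B at B3LYP-D3(BJ)/def2-SVP, 7.8 eV. At the saddle point partner A has given up 0.04 e of charge at the transition state, and partner B has taken up 0.04 e of charge at the transition state.

Now the energies. The setting, unless another is named: electronic energy, ωB97M-V/def2-TZVP//B3LYP-D3(BJ)/def2-SVP, the gas phase, with a barrier measured from the separated molecules. What does it cost to bend the two partners into their saddle-point shapes? The electronic distortion energy of partner B at B3LYP-D3(BJ)/def2-SVP in the gas phase, 9.2 kcal/mol, is smaller than that of partner A, 21.5 kcal/mol. Against that cost stands an electronic interaction energy of -14.9 kcal/mol between the two distorted partners at the transition state at B3LYP-D3(BJ)/def2-SVP in the gas phase. The 21.5 kcal/mol of electronic energy to distort partner A, the 9.2 kcal/mol of electronic energy to distort partner B and the electronic interaction energy of -14.9 kcal/mol between them add up to the barrier of 15.8 kcal/mol in electronic energy above the separated molecules at B3LYP-D3(BJ)/def2-SVP in the gas phase.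

Over the whole step the calculation arrives at a reaction energy that comes to -48.1 kcal/mol between the separate, relaxed molecules of the two sides, in electronic energy at ωB97M-V/def2-TZVP//B3LYP-D3(BJ)/def2-SVP in the gas phase. For the height of the saddle point itself, we write down a 19.5 kcal/mol barrier above the separated molecules, in electronic energy at ωB97M-V/def2-TZVP//B3LYP-D3(BJ)/def2-SVP in the gas phase. The blind forecast of 21.0 kcal/mol for the barrier in electronic energy above the separated molecules at ωB97M-V/def2-TZVP//B3LYP-D3(BJ)/def2-SVP in the gas phase was 1.5 kcal/mol too high, which counts as a hit.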